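In `C=[C:6]=[CH:3][N:8]=[CH2:2]` the carbon C6 is the central atom of an allene: it carries a terminal methylene group on one side and is doubly bonded to C3 on the other. C3 bears one hydrogen and is singly bonded to the nitrogen N8, which in turn is doubly bonded to the methylene carbon C2. The chain thus runs C6, C3, N8, C2, and its two ends, C6 and C2, are unconnected in the reactant. In the product `C=[C:6]1[CH:3]=[N:8][CH2:2]1` these ends are joined, so a ring of four atoms is drawn, with the methylene group still attached to C6 by a double bond outside the ring. Reading the two structures side by side gives the bookkeeping. C2-C6 forms. C3-C6 drops to a single bond. C3-N8 rises to a double bond. C2-N8 drops to a single bond. At the saddle point the reacting atoms form a ring of four atoms. The saddle point and the minima on both sides of it were optimised at B3LYP-D3(BJ)/def2-SVP in the gas phase; the other two levels enter as single points on these structures.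

Two questions are open. How high is the barrier of this ring closure? By how much does the number differ when another level evaluates the same structures? An energy needs a convention: energies are given in electronic energy at B3LYP-D3(BJ)/def2-SVP in the gas phase, unless something else is named, and a barrier is counted from the minimum at the reactant end of the path.

The shifts come before the barriers themselves. For the first of the other levels, going from B3LYP-D3(BJ)/def2-SVP to M06-2X/def2-TZVP//B3LYP-D3(BJ)/def2-SVP, in electronic energy in the gas phase, raises the barrier, counted from the minimum at the reactant end of the path, by 1.5 kcal/mol. For the second, going from B3LYP-D3(BJ)/def2-SVP to ωB97M-V/def2-TZVP//B3LYP-D3(BJ)/def2-SVP, in electronic energy in the gas phase, moves the barrier, counted from the minimum at the reactant end of the path, by 0.2 kcal/mol, which counts as about the same.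

With the shifts stated, the absolute values can be set out in the same order of levels: the barrier in electronic energy above the minimum at the reactant end of the path in the gas phase, always with the saddle point and the minima on both sides as optimised at B3LYP-D3(BJ)/def2-SVP, comes to 32.5 kcal/mol at B3LYP-D3(BJ)/def2-SVP, 33.9 kcal/mol at M06-2X/def2-TZVP and 32.3 kcal/mol at ωB97M-V/def2-TZVP.

What remains is the energy balance between the open chain and the ring. At the level of the geometries the closure has a reaction energy of -6.2 kcal/mol in electronic energy between the minima at the two ends of the path at B3LYP-D3(BJ)/def2-SVP in the gas phase. The first single-point level yields a reaction energy of -7.0 kcal/mol in electronic energy between the minima at the two ends of the path at M06-2X/def2-TZVP//B3LYP-D3(BJ)/def2-SVP in the gas phase. The second single-point level yields a reaction energy of -9.1 kcal/mol in electronic energy between the minima at the two ends of the path at ωB97M-V/def2-TZVP//B3LYP-D3(BJ)/def2-SVP in the gas phase.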